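`[O:5]=[N+:2]=[CH-:6].N[C:3]#[N:4]`

Two bonds have to be made: C6-N4 forms and C3-O5 forms. Nothing is broken outright. I start from `[O:5]=[N+:2]=[CH-:6]` and `N[C:3]#[N:4]`. The one molecule is a chain of three atoms, C6, N2 and O5, with a formal negative charge on C6 and a formal positive charge on N2. The other carries an amino group on C3, and C3 holds a triple bond to N4. I join the ends. C6 goes to N4, O5 goes to C3. That closes `N[c:3]1[n:4][cH:6][n:2][o:5]1`, with the amino group still on C3. At the saddle point the reacting atoms form a ring of five atoms: C6, N2, O5, C3, N4. I commit to that step.

Now the energy. How high is the barrier? And how much does the number move when the level changes while the geometries stay as they are? I need a convention before any number: energies are given in electronic energy at B3LYP-D3(BJ)/def2-SVP in the gas phase, unless something else is named, and a barrier is counted from the separated molecules. The saddle point and the minima on both sides were optimised there, and every other level is a single point on those geometries.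

I begin at the geometry's own level, where the calculation gives a 10.1 kcal/mol barrier in electronic energy above the separated molecules at B3LYP-D3(BJ)/def2-SVP in the gas phase. Next I keep the functional and the basis set and leave off the correction term, and the calculation gives a 13.5 kcal/mol barrier in electronic energy above the separated molecules at B3LYP/def2-SVP//B3LYP-D3(BJ)/def2-SVP in the gas phase. Then I take the other functional with its own basis set, and the calculation gives a 13.4 kcal/mol barrier in electronic energy above the separated molecules at ωB97M-V/def2-TZVP//B3LYP-D3(BJ)/def2-SVP in the gas phase.

Now the shifts, in the same order of levels. By the calculation, going from B3LYP-D3(BJ)/def2-SVP to B3LYP/def2-SVP//B3LYP-D3(BJ)/def2-SVP, in electronic energy in the gas phase, raises the barrier, counted from the separated molecules, by 3.4 kcal/mol. By the calculation again, going from B3LYP-D3(BJ)/def2-SVP to ωB97M-V/def2-TZVP//B3LYP-D3(BJ)/def2-SVP, in electronic energy in the gas phase, raises the barrier, counted from the separated molecules, by 3.3 kcal/mol.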